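Which ester end of `CC(=O)OCCOC(=O)C(F)(F)F` leaves as its acid when this diester eliminates through a transition state with a ring of six atoms, the acetate or the trifluoroacetate?

The answer starts from the drawing. A two-carbon chain carries an acetate on one carbon and a trifluoroacetate on the other, and each carbon holds two hydrogens. Either ester can use its own carbonyl oxygen to pull a hydrogen off the neighbouring carbon while its link to the chain breaks, and that gives the fork.

Path 2 is `C[C:2](=[O:6])[O:12][CH2:4][CH2:1]OC(=O)C(F)(F)F>>C[C:2]([OH:6])=[O:12].O=C(O[CH:1]=[CH2:4])C(F)(F)F`. Here the acetate end acts: O6 takes H1 from C1, the carbon that bears the trifluoroacetate. H1-O6 forms, H1-C1 breaks and C4-O12 breaks, while C1-C4 rises to a double bond, O12-C2 rises to a double bond and C2-O6 drops to a single bond. The products are acetic acid, `CC(=O)O`, and the vinyl ester `C=COC(=O)C(F)(F)F`.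

Path 1 is `CC(=O)O[CH2:4][CH2:1][O:3][C:5](C(F)(F)F)=[O:11]>>CC(=O)O[CH:4]=[CH2:1].FC(F)(F)[C:5](=[O:3])[OH:11]`. Here the roles swap: O11 of the trifluoroacetate takes H4 from C4, the carbon that bears the acetate. H4-O11 forms, H4-C4 breaks and C1-O3 breaks, while C4-C1 rises to a double bond, O3-C5 rises to a double bond and C5-O11 drops to a single bond. The products are trifluoroacetic acid, `O=C(O)C(F)(F)F`, and the vinyl ester `C=COC(C)=O`.

Three things are open. How is charge spread over the reacting atoms of each ring? How high is each barrier? Does either path stand apart in its progress at the saddle point?

Bond orders are Wiberg bond orders in the IAO basis and charges are IAO charges, at B3LYP-D3(BJ)/def2-SVP. For the acetate end, the calculation places 0.29 e on H1 at the transition state of path 2, beside -0.19 e on C1 and -0.44 e on O6. Its departing oxygen and the carbon it leaves come to -0.40 e on O12 and -0.08 e on C4. For the trifluoroacetate end, the migrating hydrogen and its two partners have 0.27 e on H4 at the transition state of path 1, -0.13 e on C4 and -0.45 e on O11. The departing oxygen and its carbon there come to -0.42 e on O3 and -0.07 e on C1.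

Now the barriers. Energies are given in electronic energy at ωB97M-V/def2-TZVP//B3LYP-D3(BJ)/def2-SVP in the gas phase, unless something else is named, and a barrier is counted from the reactant at its lowest located minimum. Set side by side, the barrier in electronic energy above the reactant at its lowest located minimum at ωB97M-V/def2-TZVP//B3LYP-D3(BJ)/def2-SVP in the gas phase on path 2, 54.9 kcal/mol, and that on path 1, 55.7 kcal/mol, are about the same. On their separation, the barrier in electronic energy above the reactant at its lowest located minimum at ωB97M-V/def2-TZVP//B3LYP-D3(BJ)/def2-SVP in the gas phase of path 1 and that of path 2 lie 0.8 kcal/mol apart, which counts as about the same. Path 2 and path 1 lie too close to name a winner. For the two sides of each reaction, the reaction energy in electronic energy between the separate, relaxed molecules of the two sides at ωB97M-V/def2-TZVP//B3LYP-D3(BJ)/def2-SVP in the gas phase on path 2, 18.9 kcal/mol, and that on path 1, 19.1 kcal/mol, are about the same.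

Does either saddle point stand apart? The two paths are about the same in the mean share of their change in bond order that the three forming and breaking bonds have made and the synchronicity, all at the transition state. Next comes the hydrogen in transit on each path: at the transition state of path 2, H1-C1 and H1-O6 are about equally far along, and at the transition state of path 1, H4-C4 and H4-O11 are about equally far along. As for the place of the saddle point on the way from reactant to products, the transition state is central in both paths. Last comes the pair of barriers from the geometry optimisation, where the barrier in electronic energy above the reactant at its lowest located minimum at B3LYP-D3(BJ)/def2-SVP in the gas phase on path 2, 51.3 kcal/mol, and that on path 1, 51.9 kcal/mol, are about the same.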